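The bonds we have to deal with in `Cc1ccc([C@@H]2[C@H](O)C[N:5](Cc3ccccc3)C[C@H]2CO)cc1.[CH3:2][Br:1]>>Cc1ccc([C@H]2[C@H](CO)C[N@@+:5](Cc3ccccc3)([CH3:2])C[C@H]2O)cc1.[Br-:1]` are N5-C2, which forms, and C2-Br1, which breaks. As drawn, the step is a displacement of halide from an alkyl halide by a tertiary amine. Let us read the two partners off the board. The substrate holds a six-membered ring with one nitrogen in it. That nitrogen is N5, and it bears two ring methylene groups and a benzyl group. Each of those ring methylene groups has a substituted ring carbon as its neighbour: one of these carries a hydroxyl group, the other a hydroxymethyl group. The ring carbon between the two carries a methyl-substituted benzene ring. None of these groups has a bond that changes in this step. The bromomethane is a good deal plainer: C2 bears three hydrogens and Br1. In the product we draw N5 as an ammonium nitrogen with four carbons on it, C2 among them, and Br1 stands alone as bromide.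

Now the saddle point. How long are the two reacting bonds in that picture? For comparison, we write down C2-Br1 measuring 1.94 Å at the path's reactant end and N5-C2 measuring 1.50 Å at the product end. The optimised transition state has lengths of 1.96 Å for N5-C2 and 2.46 Å for C2-Br1 in the transition state. A note on terms: GFN2-xTB yielded charges and Wiberg bond orders. What are the bond orders in the same picture? On the board go N5-C2 with a bond order of 0.38 at the transition state and C2-Br1 with a bond order of 0.56. Which partner gives electrons, and which receives them? In the calculation, the substrate has given up charge at the transition state, and the bromomethane has taken up charge at the transition state.

That leaves the height of the step. The coordinates and energies are those of the neural network potential OrbMol v2. For the energies, the scale is gas-phase free energy (low modes after Grimme, 1 atm and 298 K), from the separate molecules, unless noted. How high is the climb for our two partners? The computation finds a 38.5 kcal/mol barrier. The path was followed from one starting conformer. The potential approximates ωB97M-V/def2-TZVPD.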